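`CS[C:6](=[S:3])[O:10][C:2](C)(C)[CH2:1]C(=O)C(F)(F)F`

The tertiary carbon C2 of `CS[C:6](=[S:3])[O:10][C:2](C)(C)[CH2:1]C(=O)C(F)(F)F` carries two methyl groups, the methylene carbon C1 and the oxygen O10. O10 is joined to C6, which also bears the thione sulfur S3 and a methylthio group. C1 holds two hydrogens, one of them named H1, and links C2 to a ketone carbonyl whose other neighbour is a trifluoromethyl group. A second labelling of the same molecule, `CS[C:6](=[S:3])[O:10][C:2](C)(CC(=O)C(F)(F)F)[CH3:11]`, marks one methyl carbon as C11, and one of that carbon's hydrogens is named H11.

In both paths C2-O10 breaks, S3 takes up a hydrogen, and the reacting atoms form a ring of six atoms at the transition state. O10-C6 rises to a double bond and C6-S3 drops to a single bond. The methylene hydrogen path is drawn as `CS[C:6](=[S:3])[O:10][C:2](C)(C)[CH2:1]C(=O)C(F)(F)F>>CS[C:6]([SH:3])=[O:10].C[C:2](C)=[CH:1]C(=O)C(F)(F)F`. Here H1-S3 forms, H1-C1 breaks and C1-C2 rises to a double bond. Its transition state is s-cis: the non-reacting carbonyl group on C1 has its oxygen on the same side of its bond to C1 as the forming double bond C1-C2. The methyl hydrogen path is drawn as `CS[C:6](=[S:3])[O:10][C:2](C)(CC(=O)C(F)(F)F)[CH3:11]>>CS[C:6]([SH:3])=[O:10].C[C:2](CC(=O)C(F)(F)F)=[CH2:11]`. Here H11-S3 forms, H11-C11 breaks and C11-C2 rises to a double bond. Both paths release `CSC(=O)S`. The alkene differs: `CC(C)=CC(=O)C(F)(F)F` has its double bond next to the carbonyl, and `C=C(C)CC(=O)C(F)(F)F` has a methylene group between the double bond and the carbonyl.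

From the structures, the trifluoromethyl ketone would be expected to make the hydrogens on C1 more acidic than those of a methyl group. The forecaster reasoned that partial negative charge on the carbon losing its hydrogen would spread into the carbonyl. The forecaster argued that the forming double bond between C1 and C2 would already be conjugated with the carbonyl in the s-cis form. It argued that the methyl path would have neither advantage. The forecaster expected some cost from bringing the trifluoroacetyl substituent into the ring. It thought that cation-like character at the tertiary carbon would blunt the gain from the carbonyl. The forecaster expected that the methylene hydrogen path would have the lower barrier; it also guessed a size for the gap.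

Unless the sentence names something else, read every energy as electronic energy at ωB97M-V/def2-TZVP on geometries from B3LYP-D3(BJ)/def2-SVP in the gas phase and every barrier as measured from the reactant at its lowest located minimum. The blind forecast that the methylene hydrogen path would have the lower barrier holds: the barrier in electronic energy above the reactant at its lowest located minimum at ωB97M-V/def2-TZVP//B3LYP-D3(BJ)/def2-SVP in the gas phase on the methylene hydrogen path, 33.2 kcal/mol, is lower than that on the methyl hydrogen path, 36.7 kcal/mol. On the size of the gap, the blind forecast of 3.0 kcal/mol for the gap by which the methylene hydrogen path would lie below the other, both barriers taken in electronic energy above the reactant at its lowest located minimum at ωB97M-V/def2-TZVP//B3LYP-D3(BJ)/def2-SVP in the gas phase, came out 0.5 kcal/mol too small, which counts as a hit.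

Side by side, the methylene hydrogen path is favoured over the methyl hydrogen path, of the paths computed, and the barrier in electronic energy above the reactant at its lowest located minimum at ωB97M-V/def2-TZVP//B3LYP-D3(BJ)/def2-SVP in the gas phase of the methyl hydrogen path lies 3.5 kcal/mol above that of the methylene hydrogen path. A second pair of barriers stands beside these: the barrier in electronic energy above the reactant at its lowest located minimum at B3LYP-D3(BJ)/def2-SVP in the gas phase on the methyl hydrogen path, 28.4 kcal/mol, is higher than that on the methylene hydrogen path, 26.5 kcal/mol. Next come the products: the reaction energy in electronic energy between the separate, relaxed molecules of the two sides at ωB97M-V/def2-TZVP//B3LYP-D3(BJ)/def2-SVP in the gas phase on the methyl hydrogen path, 13.0 kcal/mol, is higher than that on the methylene hydrogen path, 7.8 kcal/mol.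

The two saddle points can now be set apart by their bonds and charges. For both, by bond order is meant the Wiberg bond order in the IAO basis, by charge the IAO charge, at B3LYP-D3(BJ)/def2-SVP. The transition state is central in both paths. Each saddle point can be read through the three bonds drawn as forming or breaking. H1-S3 stands at 42% of its change in bond order at the transition state of the methylene hydrogen path, H1-C1 stands at 47% of its change in bond order, and C2-O10 stands at 64% of its change in bond order. Next comes the second saddle point: H11-S3 stands at 26% of its change in bond order at the transition state of the methyl hydrogen path, H11-C11 stands at 32% of its change in bond order, and C2-O10 stands at 74% of its change in bond order. Within this structure, at the transition state of the methyl hydrogen path, H11-S3 is less advanced than C2-O10, and at the transition state of the methyl hydrogen path, C2-O10 is further along than H11-C11. The breaking carbon-oxygen bond can also be set across the pair: the share of its change in bond order that C2-O10 has made at the transition state of the methylene hydrogen path, 64%, is smaller than that at the transition state of the methyl hydrogen path, 74%.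

The charges then go atom by atom around the ring. At the carbon end of the breaking bond, the charge on C2 at the transition state of the methylene hydrogen path, 0.27 e, and that at the transition state of the methyl hydrogen path, 0.27 e, are about the same. At the oxygen end, the charge on O10 at the transition state of the methylene hydrogen path, -0.42 e, is more positive than that at the transition state of the methyl hydrogen path, -0.49 e. The hydrogen in transit shows 0.17 e on H1 at the transition state of the methylene hydrogen path, beside 0.18 e on H11 at the transition state of the methyl hydrogen path. At the sulfur that receives it, the charge on S3 at the transition state of the methylene hydrogen path, -0.17 e, is more positive than that at the transition state of the methyl hydrogen path, -0.22 e. Does the charge on S3 at the transition state go along with the barrier?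

In this pair the lower barrier in electronic energy above the reactant at its lowest located minimum at ωB97M-V/def2-TZVP//B3LYP-D3(BJ)/def2-SVP in the gas phase goes with the less negative charge on S3 at the transition state.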